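Exam question: in the reaction `[CH2:4]=[O+:2][O-:3].CO/[CH:7]=[CH:8]/C=O>>CO[C@H:7]1[CH2:4][O:2][O:3][C@@H:8]1C=O`, which bonds change, where does the transition state lie, and how high is the barrier?

The answer starts from the drawn structures. The species on the left is a chain of three atoms: C4 is a methylene end carrying two hydrogens, O2 is the middle atom with the formal positive charge, and O3 is the terminal oxygen with the formal negative charge. The alkene has C7 and C8 as its two carbons, each carrying one hydrogen. A methoxy group sits on C7, a formyl group sits on C8, and the two groups are drawn trans across the double bond. In the drawn product C4 is bonded to C7 and O3 is bonded to C8, so two bonds form: C4-C7 and O3-C8. C4-O2 and C7-C8, both drawn double on the left, each drop to a single bond. The drawn product has a five-membered ring of three carbons and two oxygens, with the methoxy and formyl groups as its substituents. The step drawn here, read from left to right, is a 1,3-dipolar cycloaddition of a carbonyl oxide to an alkene.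

Turning to the calculation, the level is B3LYP-D3(BJ)/def2-SVP in the gas phase and the energies are given in electronic energy, unless something else is named; a barrier is counted from the complex of the two partners. By bond order is meant the Wiberg bond order in the IAO basis, by charge the IAO charge. The path has a single stage. The transition state is exo, the reference group being the formyl group, and s-cis, the oxygen of the carbonyl group on C8 standing on the same side of its bond to C8 as the double bond C7-C8.

The atoms to look at along the path are C4 and C7 on one side and O3 and C8 on the other: 24% into the stretch of the path in which the bonds change, the electronic energy at B3LYP-D3(BJ)/def2-SVP in the gas phase stands at 3.7 kcal/mol above the complex of the two partners; C4-C7 is 2.33 Å long (bond order 0.19), O3-C8 is 2.46 Å long (0.12). Where does the transition state lie? The transition state lies at 39% of the stretch of the path in which the bonds change. How high does it stand? The calculation gives a 4.9 kcal/mol barrier in electronic energy above the complex of the two partners at B3LYP-D3(BJ)/def2-SVP in the gas phase, alongside a 7.3 kcal/mol barrier in electronic energy above the complex of the two partners at ωB97M-V/def2-TZVP//B3LYP-D3(BJ)/def2-SVP in the gas phase. How far has the change in the two forming bonds come at the transition state? The two forming bonds have made 29% of their change in bond order at the transition state, on average: by that measure (under 40% early, over 60% late) it is early; where it lies on the way, in per cent of the stretch, is another measure.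

Beyond the transition state, C4-C7 and O3-C8 are again the bonds to read: 50% into the stretch of the path in which the bonds change, the electronic energy at B3LYP-D3(BJ)/def2-SVP in the gas phase stands at 3.3 kcal/mol above the complex of the two partners; C4-C7 is 1.96 Å long (bond order 0.54), O3-C8 is 2.22 Å long (0.36). The point at 50% of that stretch is not the path's end: its energy stands 46.9 kcal/mol above the minimum at the product end of the path. The step as a whole comes out with a reaction energy of -43.6 kcal/mol in electronic energy between the minima at the two ends of the path at B3LYP-D3(BJ)/def2-SVP in the gas phase. For steps of this kind the more reliable ωB97M-V/def2-TZVP puts the reaction energy about 6 kcal/mol lower than B3LYP-D3(BJ)/def2-SVP does, which would make it about -50 kcal/mol for this step.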